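`c1c[c:8]2c(cc1C1CCCC1)[c:7]([C:3](=[O:6])[O-:1])[n:4][o:5]2`

Let us start at the board with the two bonds that have to break: C3-C7, which ties the carboxylate carbon to the ring, and N4-O5, which joins nitrogen to oxygen inside the ring. The drawing has no new connection between atoms anywhere. We write the step like this: `c1c[c:8]2c(cc1C1CCCC1)[c:7]([C:3](=[O:6])[O-:1])[n:4][o:5]2>>[O:6]=[C:3]=[O:1].c1c[c:8]([O-:5])c([C:7]#[N:4])cc1C1CCCC1`. The step drawn here, read from left to right, is a Kemp decarboxylation, in which a 1,2-benzisoxazole-3-carboxylate loses carbon dioxide as the N-O bond breaks, drawn as one step.

Let us read the left side slowly. The reactant is a five-membered ring fused to a benzene ring, and the benzene ring carries a cyclopentyl group. C7 holds the carboxylate carbon C3, which bears O6 and O1, and the formal negative charge sits on O1. N4 stands between C7 and O5, and O5 is attached to C8 of the benzene ring. Now the right side. C3 leaves with O1 and O6 as carbon dioxide, and O1-C3 rises to a double bond. C7 and N4 are the cyano group, and O5, still attached to C8, carries the formal negative charge. So the charge is drawn on O1 on the left and on O5 on the right. We have four atoms to watch: C3, C7, N4 and O5.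

Our conventions go on the board next. For everything below, the setting, unless another is named: electronic energy, B3LYP-D3(BJ)/ma-def2-SVP (with p functions on hydrogen), a conductor-like polarizable continuum model of acetonitrile, with a barrier measured from the minimum at the reactant end of the path; the geometries were optimised in that medium too. The bond orders are of Wiberg's kind, in the IAO basis.

Our eyes go to C3-C7 and N4-O5. 4% into the stretch of the path in which the bonds change, the electronic energy at B3LYP-D3(BJ)/ma-def2-SVP (with p functions on hydrogen) in a conductor-like polarizable continuum model of acetonitrile stands at 4.4 kcal/mol above the minimum at the reactant end of the path; C3-C7 is 1.56 Å long (bond order 0.87), N4-O5 is 1.50 Å long (0.96).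

How high is the pass that these two bonds have to cross? The step has a barrier that comes to 21.3 kcal/mol in electronic energy above the minimum at the reactant end of the path at B3LYP-D3(BJ)/ma-def2-SVP (with p functions on hydrogen) in a conductor-like polarizable continuum model of acetonitrile. Beside that we write a barrier that comes to 29.1 kcal/mol in electronic energy above the minimum at the reactant end of the path at ωB97M-V/def2-TZVP//B3LYP-D3(BJ)/ma-def2-SVP (with p functions on hydrogen) in a conductor-like polarizable continuum model of acetonitrile.

Where does the summit lie on the path? The transition state is reached at 57% of the stretch of the path in which the bonds change.

Is that transition state early or late? Early or late is judged here by the bond orders: on average the two breaking bonds have come 57% of their way at the transition state (early under 40%, late over 60%), which makes it central; the place on the way, in per cent of the stretch, is a second measure.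

Do C3-C7 and N4-O5 change together or one after the other? Along the path N4-O5 changes before C3-C7, and N4-O5 has made half of its change by 43% of the stretch of the path in which the bonds change. For the other bond, C3-C7 has made half of its change by 59% of that stretch. Along the path the bonds change in one stage.

Now we look once more at C3-C7 and N4-O5. 100% into the stretch of the path in which the bonds change, the electronic energy at B3LYP-D3(BJ)/ma-def2-SVP (with p functions on hydrogen) in a conductor-like polarizable continuum model of acetonitrile stands at 5.1 kcal/mol above the minimum at the reactant end of the path; C3-C7 is 2.29 Å long (bond order 0.07), N4-O5 is 2.53 Å long (0.04).

From the point at 100% of that stretch the energy has 28.6 kcal/mol yet to fall to the minimum at the product end of the path. The calculation gives a reaction energy that comes to -23.5 kcal/mol in electronic energy between the minima at the two ends of the path at B3LYP-D3(BJ)/ma-def2-SVP (with p functions on hydrogen) in a conductor-like polarizable continuum model of acetonitrile.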